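Student: What happens, bond by bond, when these two molecules react?

Tutor: Let's begin with the drawing itself and read it atom by atom: `C=C/[CH:1]=[N+:6](/C)[CH2-:7].C/[CH:4]=[CH:8]/OC(F)(F)F>>C=C[C@@H:1]1[N:6](C)[CH2:7][C@@H:4](C)[C@@H:8]1OC(F)(F)F`. One molecule, `C=C/[CH:1]=[N+:6](/C)[CH2-:7]`, has a vinyl group and a hydrogen on C1, and C1 is doubly bonded to N6. N6 carries a methyl group and is joined to C7, a methylene end. In the other molecule, `C/[CH:4]=[CH:8]/OC(F)(F)F`, a double bond joins C4 and C8. C4 carries a methyl group, and C8 carries an oxygen that bears a trifluoromethyl group.

As drawn, from left to right, this step is a 1,3-dipolar cycloaddition of an azomethine ylide to an alkene.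

Now compare the two sides of the arrow. Two bonds form: C1-C8 and C7-C4. C1-N6 drops to a single bond, and C8-C4 drops to a single bond. The new ring has five atoms, running C1, N6, C7, C4, C8 and back to C1. Every substituent stays where it was: the vinyl group on C1, the methyl group on N6, the methyl group on C4 and the oxygen on C8. C1, C4 and C8 are stereocentres in the drawn product, and C7 is the one ring carbon with two hydrogens. The transition state is endo, with the methyl group as the reference group.

The drawing can take us no further, so we turn to the calculation, and two conventions come with it. Here they are. Here the level is B3LYP-D3(BJ)/def2-SVP in the gas phase, energies are told in electronic energy and a barrier is measured from the complex of the two partners, save where something else is named. Likewise, the bond orders are of Wiberg's kind, in the IAO basis.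

Now follow the atoms from the reactant end. Keep your eye on C1-C8 and C7-C4: once 25% of the stretch of the path in which the bonds change lies behind, the electronic energy at B3LYP-D3(BJ)/def2-SVP in the gas phase has come to 6.6 kcal/mol above the complex of the two partners; C1-C8 measures 2.68 Å (bond order 0.17), C7-C4 measures 2.34 Å (0.25).

Where does the transition state lie? 32% of the stretch of the path in which the bonds change lies before the transition state. How high does it stand? The calculation gives a barrier of 7.2 kcal/mol in electronic energy above the complex of the two partners at B3LYP-D3(BJ)/def2-SVP in the gas phase. Beside it stands a barrier of 9.3 kcal/mol in electronic energy above the complex of the two partners at ωB97M-V/def2-TZVP//B3LYP-D3(BJ)/def2-SVP in the gas phase. How far have the forming bonds come there? At the transition state the two forming bonds stand, on average, at 28% of their change in bond order; under 40% counts as early and over 60% as late, so it is early; the per cent of the stretch measures something else, the place on the way. The path runs in one stage.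

Now return to C1-C8 and C7-C4: once 97% of the stretch of the path in which the bonds change lies behind, the electronic energy at B3LYP-D3(BJ)/def2-SVP in the gas phase has come to 36.8 kcal/mol below the complex of the two partners; C1-C8 measures 1.74 Å (bond order 0.86), C7-C4 measures 1.56 Å (0.97). The point at 97% of that stretch is not the path's end: its energy stands 14.9 kcal/mol above the minimum at the product end of the path. The step has a reaction energy that comes to -51.7 kcal/mol in electronic energy between the minima at the two ends of the path at B3LYP-D3(BJ)/def2-SVP in the gas phase. With the geometries unchanged, a better level, ωB97M-V/def2-TZVP, gives this step a reaction energy of -60.8 kcal/mol.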